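`C=C(C)/[CH:1]=[N:5]/[C:2](=C)[O:7]O`

Four atoms make up the ring at the saddle point, C1, N5, C2 and O7, and all four bonds that change lie on it, in this reaction: `C=C(C)/[CH:1]=[N:5]/[C:2](=C)[O:7]O>>C=C(C)[CH:1]([N:5]=[C:2]=C)[O:7]O`. Sorted by what happens to the bonds, this step stands with steps that start from one molecule, from a public data set, recomputed at one level, in which likewise a carbon-oxygen bond forms, a carbon-oxygen bond breaks, a carbon-nitrogen single bond becomes a double bond and a carbon-nitrogen double bond becomes a single bond. Of a structure only the changing bonds, and which of them have an atom in common, decide on membership; 9 non-hydrogen atoms is the largest member's size.

The reactant is an open-chain imine with N5 at its centre, double-bonded to C1 and single-bonded to C2. C1 carries one hydrogen, and its other substituent is an isopropenyl group, a carbon that bears a methyl group and a terminal methylene. C2 carries a terminal methylene of its own through a carbon-carbon double bond, and its third neighbour is O7. O7 belongs to a hydroperoxy group, whose second oxygen bears the hydrogen. In the step, C2-O7 breaks and C1-O7 forms. C1-N5 drops to a single bond, and C2-N5 rises to a double bond. The product is a ketenimine: C2 now has two double bonds, one to N5 and one to its methylene carbon, and holds no oxygen. C1 is now a saturated carbon bearing its hydrogen, the isopropenyl group, N5 and the hydroperoxy group through O7.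

In this class one molecule passes through the saddle point; its barriers here are measured from the minimum at the reactant end of the path, at B3LYP-D3(BJ)/def2-SVP, gas phase, on that level's own geometries and harmonic frequencies. No vibration is ever at rest; what all of them keep at absolute zero is the zero-point energy, and its change enters the barrier. The electronic barrier of this step, 56.6 kcal/mol, becomes 54.4 kcal/mol with zero-point energy: the correction amounts to -2.2 kcal/mol. 66 steps of the class are counted: their median correction is -2.2 kcal/mol, and four of five run from -2.8 kcal/mol to -1.3 kcal/mol; this step's correction lies inside that range. On a further step of the class take 2.2 kcal/mol off the electronic barrier and keep a margin of 0.9 kcal/mol: that held in at least four of five counted steps. For this step the median correction gives 54.4 kcal/mol, the computed barrier 54.4 kcal/mol: a gap of 0.0 kcal/mol, inside the margin.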